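If you change the group on the very nitrogen that is about to receive an acetyl group, what happens to the barrier of that transfer?

Start from the methoxymethyl member, drawn with its labels: `COC/[N:6]=[C:3](\C)[O:1][C:8](C)=O>>COC[N:6]([C:3](C)=[O:1])[C:8](C)=O`. Read it atom by atom. The acetyl carbon C8 sits on O1 in the reactant and on N6 in the product. N6-C8 forms and O1-C8 breaks. C3-O1 rises to a double bond, and C3-N6 drops to a single bond. All of this happens in the same step.

Now the partner: `C[C:8](=O)[O:1]/[C:3](C)=[N:6]/CC#N`. What differs? Look at the group on N6. A methylene carbon stands on N6 in both molecules; in the methoxymethyl member it carries a methoxy group, in the cyanomethyl member a cyano group. Everything else is the same. Where does the change sit, then? On N6, and N6 gains a bond in this step.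

That leaves you with open questions. How high is the barrier in each member? How far have the reacting bonds come at the transition state? Where does each step end?

Take the barrier. For every energy below, keep one convention in mind: unless something else is named, an energy here is an electronic energy at ωB97M-V/def2-TZVP on geometries from B3LYP-D3(BJ)/def2-SVP in the gas phase, and a barrier is counted from the reactant at its lowest located minimum. With that in hand, turn to the two molecules: from the methoxymethyl member to the cyanomethyl member the barrier in electronic energy above the reactant at its lowest located minimum at ωB97M-V/def2-TZVP//B3LYP-D3(BJ)/def2-SVP in the gas phase goes up by 2.0 kcal/mol, from 18.2 kcal/mol to 20.2 kcal/mol.

What does each transition state look like? Read on and judge for yourself how the two compare. For bonds and atoms you need one more convention: the bond orders are of Wiberg's kind, in the IAO basis and the charges are IAO charges, at B3LYP-D3(BJ)/def2-SVP. Where on the path does each one stand? The transition state is central in both members.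

The group you changed stands on N6. The next bond to ask about is N6-C8, forming at that same nitrogen, along with the charges on the atoms around it. What do you see at the transition state? The two members are about the same in the share of its change in bond order that N6-C8 has made, the charge on N6, the charge on O1 and the charge on C8, all at the transition state.

Now cross to the bond that the acetyl carbon leaves, O1-C8. How far has it come in each member? The share of its change in bond order that O1-C8 has made at the transition state of the methoxymethyl member, 45%, is smaller than that at the transition state of the cyanomethyl member, 51%.

Where does the step end? The reaction energy in electronic energy between the separate, relaxed molecules of the two sides at ωB97M-V/def2-TZVP//B3LYP-D3(BJ)/def2-SVP in the gas phase for the methoxymethyl member, -17.6 kcal/mol, is lower than that for the cyanomethyl member, -15.0 kcal/mol.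

Finally, hold the barrier result from above against the energies of the method that supplied the geometries, and judge for yourself how far the effect hangs on the level. The barrier in electronic energy above the reactant at its lowest located minimum at B3LYP-D3(BJ)/def2-SVP in the gas phase for the methoxymethyl member, 16.4 kcal/mol, and that for the cyanomethyl member, 17.3 kcal/mol, are about the same.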